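Right, structures first. The azide is `CC(C)[N:2]=[N+:7]=[N-:8]`. An isopropyl group sits on N2. N2 is joined to N7, and N7 to N8. As drawn, N7 carries a formal plus charge and N8 a formal minus charge. This azide is the same in all four members. The alkyne of the trifluoromethyl member is `FC(F)(F)C[C:9]#[CH:3]`. C3 is the terminal carbon and bears one hydrogen. C9 is the inner carbon and bears a methylene group. The trifluoromethyl group hangs on that methylene.

The whole reaction, as drawn, is `CC(C)[N:2]=[N+:7]=[N-:8].FC(F)(F)C[C:9]#[CH:3]>>CC(C)[n:2]1[n:7][n:8][cH:3][c:9]1CC(F)(F)F`. I read the changes off it. Two bonds form: N2-C9 and N8-C3. C9 and C3 stay bonded. N7 stays bonded to both of its nitrogen neighbours. The product is `CC(C)[n:2]1[n:7][n:8][cH:3][c:9]1CC(F)(F)F`, a triazole with a ring of five atoms. The isopropyl group stays on N2 and the methylene stays on C9. N2 and C9 are neighbours in the ring. C3 keeps its hydrogen.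

Now what differs. Only the group on the methylene changes from member to member. `[CH:3]#[C:9]COC(F)(F)F` has the trifluoromethoxy group there. `[CH:3]#[C:9]CC(F)F` has the difluoromethyl group. `[CH:3]#[C:9]Cc1ncco1` has the oxazol-2-yl group. In every member that group stands one methylene away from C9. It sits on no reacting atom.

I sort the members by the atom bonded to the methylene. In the trifluoromethyl and difluoromethyl members it is a carbon bearing fluorine. That carbon has three fluorines in the one case, two fluorines and a hydrogen in the other. In the trifluoromethoxy member it is an oxygen, and a carbon with three fluorines sits behind that oxygen. In the oxazol-2-yl member it is a ring carbon between the ring oxygen and the ring nitrogen. That ring has five atoms and holds no fluorine.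

What should the order of the barriers be from the structures alone? The forecaster reasoned that the remote group would tune the electron density and the space around C9. It reasoned that the terminal nitrogen of the azide would attack the alkyne. It argued that an electron-poor alkyne would therefore have a lower barrier. It also expected a large group near C9 to raise the barrier. The forecaster judged that the trifluoromethyl group would be the strongest acceptor here, and mistook it for the most compact, though the difluoromethyl group is smaller. The forecaster expected that the trifluoromethyl member would have the lowest barrier. The forecaster thought that the trifluoromethoxy member would sit just above it, because the oxygen lone pairs would give a little density back (a mistake, as the methylene keeps them out of conjugation with the alkyne) and the group would add some floppy size. The forecaster expected that the difluoromethyl member would come next, since that group would withdraw less than the other two fluorinated groups. The forecaster expected that the oxazol-2-yl member would have the highest barrier, since that ring would withdraw only modestly and would be the largest group near C9.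

Now I want the energies. Before any of them I fix the ground rules: the level is ωB97M-V/def2-TZVP//B3LYP-D3(BJ)/def2-SVP in the gas phase, the energies are given in electronic energy and a barrier is counted from the separated molecules, unless something else is named. Next, the barriers as computed. The blind forecast that the barriers would rise in the order the trifluoromethyl member, the trifluoromethoxy member, the difluoromethyl member and the oxazol-2-yl member does not hold: in rising order of the barrier in electronic energy above the separated molecules at ωB97M-V/def2-TZVP//B3LYP-D3(BJ)/def2-SVP in the gas phase: the trifluoromethoxy member, 16.6 kcal/mol, and the oxazol-2-yl member, 17.1 kcal/mol, about the same; the trifluoromethyl member, 19.0 kcal/mol, and the difluoromethyl member, 19.1 kcal/mol, about the same. Across the members I note a range of 2.5 kcal/mol between the lowest and the highest value of the barrier in electronic energy above the separated molecules at ωB97M-V/def2-TZVP//B3LYP-D3(BJ)/def2-SVP in the gas phase in the series.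

I commit to looking at the transition states next, one quantity at a time. The bond orders are of Wiberg's kind, in the IAO basis and the charges are IAO charges, at B3LYP-D3(BJ)/def2-SVP. How far have the new bonds come? The transition state is early in all four members. The two forming bonds have made 22% of their change in bond order on average at the transition state of the trifluoromethyl member, and the two forming bonds have made 22% of their change in bond order on average at the transition state of the trifluoromethoxy member. The two forming bonds have made 22% of their change in bond order on average at the transition state of the difluoromethyl member, and the two forming bonds have made 22% of their change in bond order on average at the transition state of the oxazol-2-yl member.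

Are the two new bonds in balance? I take the two members with the most different groups as drawn. At the transition state of the trifluoromethyl member, N8-C3 and N2-C9 are about equally far along. N8-C3 and N2-C9 are about equally far along at the transition state of the oxazol-2-yl member. Now the evenness of the change, member by member. I write down a synchronicity of 0.97 at the transition state of the trifluoromethyl member, a synchronicity of 0.95 at the transition state of the trifluoromethoxy member and a synchronicity of 0.95 at the transition state of the difluoromethyl member. The ring member has a synchronicity of 0.93 at the transition state of the oxazol-2-yl member.

Now one distance, at the carbon that bears the methylene. The calculation has N2-C9 at 2.20 Å at the transition state of the trifluoromethyl member and N2-C9 at 2.21 Å at the transition state of the trifluoromethoxy member. Beside them stand N2-C9 at 2.21 Å at the transition state of the difluoromethyl member and N2-C9 at 2.22 Å at the transition state of the oxazol-2-yl member.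

The same carbon again, this time its charge. The optimised structures carry a charge of -0.03 e on C9 at the transition state of the trifluoromethyl member and a charge of -0.04 e on C9 at the transition state of the trifluoromethoxy member. The other two carry a charge of -0.02 e on C9 at the transition state of the difluoromethyl member and a charge of -0.01 e on C9 at the transition state of the oxazol-2-yl member.

Now the reaction energies. In rising order of the reaction energy in electronic energy between the separate, relaxed molecules of the two sides at ωB97M-V/def2-TZVP//B3LYP-D3(BJ)/def2-SVP in the gas phase: the trifluoromethoxy member, -77.8 kcal/mol, and the oxazol-2-yl member, -77.4 kcal/mol, about the same; the trifluoromethyl member, -75.8 kcal/mol, and the difluoromethyl member, -75.7 kcal/mol, about the same. Does the reaction energy go along with the barrier here?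

Among the four members, in every pair that differs in both, the lower barrier in electronic energy above the separated molecules at ωB97M-V/def2-TZVP//B3LYP-D3(BJ)/def2-SVP in the gas phase goes with the lower reaction energy between the separate, relaxed molecules of the two sides.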